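The trifluoromethyl member: `C[C@@:6]12[CH:5]=[CH:11][C@@H:4]([O:7][C:10]1=O)[CH:8]=[C:3]2C(F)(F)F>>C[c:6]1[cH:5][cH:11][cH:4][cH:8][c:3]1C(F)(F)F.O=[C:10]=[O:7]`

The methoxy member: `CO[C:3]1=[CH:8][C@@H:4]2[CH:11]=[CH:5][C@@:6]1(C)[C:10](=O)[O:7]2>>CO[c:3]1[c:6](C)[cH:5][cH:11][cH:4][cH:8]1.O=[C:10]=[O:7]`

Each of the two reactions drawn here, read from left to right, is a retro-Diels-Alder loss of carbon dioxide from the bicyclic adduct of a 2-pyrone and an alkyne.

Handedness aside, one group is all that separates the two structures: the trifluoromethyl member has a trifluoromethyl group on C3, and the methoxy member has a methoxy group there. The rest of the drawing is identical, except that the two bicyclic skeletons are drawn as mirror images, which does not affect the barriers. Each starting molecule is a bicyclic lactone with two bridgehead carbons, C6 and C4, joined by three bridges. One bridge is C5 and C11, double-bonded to each other. Another is C3 and C8, also double-bonded to each other. The third is the ester link, with carbonyl carbon C10 attached to C6 and O7 attached to C4. C6 also carries a methyl group. Two bonds break in both reactions, C6-C10 and C4-O7, and no new bond forms between atoms that were apart. C10 and O7 depart with the carbonyl oxygen as carbon dioxide, and O7-C10 rises to a double bond. The remaining six carbons, C3, C8, C4, C11, C5 and C6, make up the benzene ring of the second product, with the methyl group and the varied group on neighbouring carbons. C3 is an end of neither broken bond, but it is bonded directly to C6, and it stands two bonds away from C4.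

Two barriers that lie 1.0 kcal/mol or less apart count as too close to call; no structure is optimised anew in the solvent model: the geometries are the gas-phase ones; the kind of energy and the level stay the same throughout: electronic energy, at B3LYP-D3(BJ)/def2-SVP; the zero of both barriers is the reactant at its lowest located minimum.

The trifluoromethyl member comes to a barrier of 14.9 kcal/mol in the gas phase, the methoxy member to one of 12.4 kcal/mol: the methoxy member has the lower barrier, by 2.5 kcal/mol.

For the trifluoromethyl member the barrier in a conductor-like polarizable continuum model of toluene is 14.7 kcal/mol, for the methoxy member it is 11.4 kcal/mol; the gap is 3.3 kcal/mol, and the lower barrier is the methoxy member's.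

Going from the gas phase to the conductor-like model of toluene, the barrier of the trifluoromethyl member moves by -0.2 kcal/mol, that of the methoxy member by -1.0 kcal/mol; the methoxy member's barrier less the trifluoromethyl member's makes a gap of -2.5 kcal/mol before the change and of -3.3 kcal/mol after, a move of 0.8 kcal/mol.

Over 329 counted pairs, made of 247 reactions of this class, barriers move by 0.5 kcal/mol in the median, gaps by 0.2 kcal/mol, each taken without its sign; in eight of ten pairs the gap moves by 0.4 kcal/mol at most; taken over the 129 pairs whose gap is called in the gas phase: the same order in the conductor-like model of toluene in 115, the other order in none, too close to call in 14; the class's count takes in this pair too.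

Turning to a further pair of the class, what the gap is in the gas phase serves as the estimate in the conductor-like model of toluene, and eight of ten stay within 0.4 kcal/mol of that; against a gap's 0.2 kcal/mol, a barrier's own median move is 0.5 kcal/mol: twice as much or more; these numbers leave aside how near the continuum model comes to the truth.

This pair's gap moves by 0.8 kcal/mol, beyond the allowance of 0.4 kcal/mol; and the order stands: the lower barrier is the methoxy member's in the gas phase and in the conductor-like model of toluene.

How often such an estimate holds was counted on some computed cases of the class; for further cases it may hold less often.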